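`CC/[N:1]=[C:3](\C)[CH-:9][N+:8]#[C:7]c1ccoc1`

What does exchanging the dimethoxymethyl group on C7 for a 3-furyl group do to the ring closure of this open-chain reactant?

The 3-furyl member is drawn `CC/[N:1]=[C:3](\C)[CH-:9][N+:8]#[C:7]c1ccoc1>>CC[n:1]1[c:3](C)[cH:9][n:8][c:7]1-c1ccoc1`, and the dimethoxymethyl member `CC/[N:1]=[C:3](\C)[CH-:9][N+:8]#[C:7]C(OC)OC>>CC[n:1]1[c:3](C)[cH:9][n:8][c:7]1C(OC)OC`. Both reactants carry an ethyl group on N1, a methyl group on C3 and one hydrogen on C9. Formally, C9 bears the negative charge and N8 the positive one, and N8 is joined to C7 by a triple bond. The varied group stands on C7 alone. In the 3-furyl member C7 holds a carbon of a five-membered ring with one oxygen; in the dimethoxymethyl member it holds a carbon with two methoxy groups and one hydrogen. The bond drawn as new is C7-N1, so the group sits directly on an atom that gains a bond, while N1 at the other end keeps its ethyl group. Each product contains a new five-membered ring with two nitrogen atoms. Along the way C3-N1 drops to a single bond and C9-C3 gains double-bond character, and the triple bond C7-N8 ends as a ring bond.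

Three questions arise from this change. How high is the barrier in each member? What charge stands on each end of C7-N1 at the transition state? Where does each member arrive?

For all energies here, the level is ωB97M-V/def2-TZVP//B3LYP-D3(BJ)/def2-SVP in the gas phase, the energies are given in electronic energy and a barrier is counted from the minimum at the reactant end of the path, unless something else is named. For the ring closure itself, from the dimethoxymethyl member to the 3-furyl member the barrier in electronic energy above the minimum at the reactant end of the path at ωB97M-V/def2-TZVP//B3LYP-D3(BJ)/def2-SVP in the gas phase goes down by 1.8 kcal/mol, from 2.5 kcal/mol to 0.7 kcal/mol.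

Now the two transition states, one member beside the other. For what comes, by bond order is meant the Wiberg bond order in the IAO basis, by charge the IAO charge, at B3LYP-D3(BJ)/def2-SVP. How far along the path does each stand? In the calculation, the transition state is early in both members.

The one bond drawn as forming is C7-N1, and its carbon end carries the varied group. That carbon is the atom to look at next. The two saddle points show C7 with a charge of 0.05 e at the transition state of the dimethoxymethyl member and C7 with a charge of 0.07 e at the transition state of the 3-furyl member. The partner of that carbon in the new bond is N1, which carries the ethyl group in both members. At this nitrogen, the charge on N1 at the transition state of the dimethoxymethyl member, -0.33 e, and that at the transition state of the 3-furyl member, -0.34 e, are about the same.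

With the ring closed, where does each member arrive? The reaction energy in electronic energy between the minima at the two ends of the path at ωB97M-V/def2-TZVP//B3LYP-D3(BJ)/def2-SVP in the gas phase for the dimethoxymethyl member, -68.1 kcal/mol, and that for the 3-furyl member, -68.0 kcal/mol, are about the same.

How far does the difference in barrier hang on the level? The calculation shows a 2.7 kcal/mol barrier in electronic energy above the minimum at the reactant end of the path at B3LYP-D3(BJ)/def2-SVP in the gas phase for the dimethoxymethyl member. Beside it stands a 1.1 kcal/mol barrier in electronic energy above the minimum at the reactant end of the path at B3LYP-D3(BJ)/def2-SVP in the gas phase for the 3-furyl member.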